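What the forecaster had: the drawn structures, the bonds that change, the level, the medium and the question. What it lacked: every number from the calculation.

Here is the step: `COC(=O)[C:1]1=[CH:4][C@@H:5]2[C@@H](C3CC3)C[C@H:9]1[O:2][C:7]2=O>>COC(=O)[C:1]1=[CH:9]C[C@H](C2CC2)[CH:5]=[CH:4]1.O=[C:7]=[O:2]`.

The step drawn here, read from left to right, is a retro-Diels-Alder loss of carbon dioxide from the bicyclic adduct of a 2-pyrone and an alkene.

Reading the reactant, C5 and C9 are the bridgeheads of a bicyclic frame with three bridges of two atoms each. One bridge is C4 and C1 with their double bond, and C1 carries the ester group. The second is the lactone unit of C7 and O2, where C7 also has its carbonyl oxygen. The third is a methylene and a carbon bearing the cyclopropyl group, and that carbon is bonded to C5. C5-C7 breaks and C9-O2 breaks. In the drawing, C4-C1 drops to a single bond, C5-C4 rises to a double bond, C1-C9 rises to a double bond and O2-C7 rises to a double bond. The carbon ring remains as a six-membered diene with the ester group on C1, and C7 leaves with both oxygens as carbon dioxide.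

The forecaster reasoned that the ester group would decide how the two breaking bonds differ. Negative charge should build at C5 with the stretching of C5-C7, and it should spread onto the ester carbonyl. Positive character at C9 should be destabilised by the same ester group. The forecaster concluded that C5-C7 would be the more advanced bond, and that C9-O2 would trail it. The forecaster judged that the barrier would come from the loss of two single bonds set against the stabilisation gained in forming carbon dioxide and a conjugated diene. The forecaster reasoned that bond breaking would be substantial, and that the product geometries would be only partly developed at the saddle point. It concluded that the transition state would be central.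

Now the calculation, geometry before energy, one bond at a time. The path opens with C5-C7 at 1.53 Å at the reactant end of the path. The transition state then has C5-C7 at 1.82 Å at the transition state, and the forecast of 2.30 Å for C5-C7 is 0.48 Å longer than the calculated value.

On the oxygen side the path starts from C9-O2 at 1.45 Å at the reactant end of the path. The optimised transition state carries C9-O2 at 2.16 Å at the transition state. The forecast of 2.05 Å for C9-O2 is 0.11 Å shorter than the calculated value and counts as a hit.

Next, the electrons. By bond order is meant the Wiberg bond order in the IAO basis, by charge the IAO charge, at B3LYP-D3(BJ)/def2-SVP. The bond order of C5-C7 at the transition state, 0.55, is larger than that of C9-O2, 0.27. Around the carbon ring the transition state has a bond order of 1.31 for C5-C4 at the transition state, a bond order of 1.38 for C1-C9 and a bond order of 1.37 for C4-C1. The departing unit has a bond order of 1.52 for O2-C7. Its oxygen goes from -0.34 e on O2 at the reactant end of the path to -0.43 e on O2 at the transition state. Its carbon goes from 0.51 e on C7 at the reactant end of the path to 0.53 e on C7 at the transition state.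

How far has each breaking bond come? C5-C7 has made 41% of its change in bond order, and C9-O2 has made 70% of its change in bond order. The blind forecast that C5-C7 would be the more advanced bond does not hold. On average the two breaking bonds stand at 55% of their change in bond order, with a synchronicity of 0.74 at the transition state. The blind forecast that the transition state would be central holds: the saddle point is central.

The motion across the saddle point comes next, and the structure has a single imaginary frequency of 528i cm-1. C5-C7 makes up 66% of the stretching of the two breaking bonds in the imaginary mode, and C9-O2 makes up 34% of the stretching of the two breaking bonds in the imaginary mode. The path has a single stage, and along the path C5-C7 lags behind C9-O2.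

Energy comes at the end of these notes. Unless something else is named, an energy here is an electronic energy with zero-point energy at ωB97X-D/def2-TZVP on geometries from B3LYP-D3(BJ)/def2-SVP in the gas phase, and a barrier is counted from the reactant at its lowest located minimum. Between the two sides the calculation has a -8.0 kcal/mol reaction energy in electronic energy with zero-point energy between the separate, relaxed molecules of the two sides at ωB97X-D/def2-TZVP//B3LYP-D3(BJ)/def2-SVP in the gas phase. On the surroundings, going from the gas phase to a conductor-like polarizable continuum model of acetonitrile at B3LYP-D3(BJ)/def2-SVP, in electronic energy, lowers the barrier, counted from the reactant at its lowest located minimum, by 1.1 kcal/mol. For the other polar model, going from the gas phase to the SMD (solvation model based on density) continuum model of acetonitrile at B3LYP-D3(BJ)/def2-SVP, in electronic energy, moves the barrier, counted from the reactant at its lowest located minimum, by 0.9 kcal/mol, which counts as about the same. With toluene as the continuum, going from the gas phase to a conductor-like polarizable continuum model of toluene at B3LYP-D3(BJ)/def2-SVP, in electronic energy, moves the barrier, counted from the reactant at its lowest located minimum, by 0.5 kcal/mol, which counts as about the same.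

The height of the step is the remaining question. The barrier in electronic energy with zero-point energy above the reactant at its lowest located minimum in the gas phase, always with the saddle point and the minima on both sides as optimised at B3LYP-D3(BJ)/def2-SVP, comes to 29.2 kcal/mol at B3LYP-D3(BJ)/def2-SVP, 37.8 kcal/mol at M06-2X/6-31G(d), 33.4 kcal/mol at ωB97X-D/6-311+G(d,p), 36.3 kcal/mol at ωB97X-D/def2-SVP and 34.1 kcal/mol at ωB97X-D/def2-TZVP. The blind forecast of 30.0 kcal/mol for the barrier in electronic energy with zero-point energy above the reactant at its lowest located minimum at ωB97X-D/def2-TZVP//B3LYP-D3(BJ)/def2-SVP in the gas phase lies 4.1 kcal/mol under the calculated value.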